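Two enamines meet in `C/[CH:9]=[CH:6]\N.C=[CH:8][NH2:4]>>C=[CH:8][C@@H:6](N)[C@@H:9](C)[NH2:4]`. In `C/[CH:9]=[CH:6]\N` an amino group sits on C6 and a methyl group on C9, and the two carbons share a double bond. In `C=[CH:8][NH2:4]` the amino nitrogen N4 is bonded to C8, which also carries a terminal methylene group through a double bond. The product `C=[CH:8][C@@H:6](N)[C@@H:9](C)[NH2:4]` keeps that vinyl unit.

Set side by side, the drawings show what must change. C6-C8 forms, C9-N4 forms, and N4-C8 breaks. C6-C9 drops to a single bond. The four reacting atoms make a ring of four at the transition state, so the amino group of one reactant is handed to C9 while its former carbon bonds to C6.

The forecaster reasoned that a four-membered arrangement of this kind gets no help from orbital symmetry and should therefore be costly. It reasoned that the lone pair on N4 is shared with the neighbouring double bond, so that N4-C8 should be stronger than an ordinary single bond and should resist stretching. The forecaster argued that the amino group on C6 makes C9 the nucleophilic carbon, so that polar help for the nitrogen transfer should be weak. The forecaster judged that C6-C8 alone would profit from a match between the two carbons, and it expected this bond to be the more advanced of the two.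

The energies are electronic energies at B3LYP-D3/TZVP in the gas phase, each side as the set optimised it, each molecule on its own: the energies and the saddle point come from the RGD1 data set, which assigned the saddle point to this reaction with a trained classifier and reports no path followed from it at a DFT level. Ours are the bond orders (Wiberg, IAO basis) and the IAO charges, at B3LYP-D3(BJ)/def2-SVP on the set's geometries.

The geometry of the four-membered ring comes first, and the calculation gives 1.81 Å for C6-C8 and 1.89 Å for C9-N4 and 1.50 Å for N4-C8 at the transition state. On the new carbon-carbon bond: the forecast of 2.10 Å for C6-C8 was 0.29 Å too long. On the bond to the departing nitrogen: the forecast of 1.95 Å for N4-C8 was 0.45 Å too long.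

Lengths of different bond types are awkward to set against each other, and bond orders give a common scale. On how far each has come: C6-C8 stands at 62% of its change in bond order, and N4-C8 stands at 22% of its change in bond order. On these two bonds: the blind forecast that C6-C8 would be further along than N4-C8 at the transition state holds: at the transition state, N4-C8 is less advanced than C6-C8. For the second forming bond, C9-N4 stands at 51% of its change in bond order at the transition state. The former double bond appears as C6-C9 with a bond order of 1.13. Over the whole ring, the three forming and breaking bonds have made 45% of their change in bond order on average, and the saddle point is central.

How high does this saddle point stand? The calculation gives a barrier of 62.7 kcal/mol above the separate reactants. On this height: the blind forecast of 52.0 kcal/mol for the barrier was 10.7 kcal/mol too low. Between the two sides the calculation gives a reaction energy of -11.0 kcal/mol. For the way back it gives a reverse barrier of 73.7 kcal/mol above the product.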